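What sits on the reacting atoms? The drawing settles that before any calculation: `C[CH2:8][OH:5].Fc1cccc([N:6]=[CH2:1])c1>>C[CH:8]=[O:5].Fc1cccc([NH:6][CH3:1])c1`. On the alcohol, C8 carries a methyl group, O5, H8 and one further hydrogen, and O5 carries H5. On the imine, N6 carries a benzene ring with a fluorine in the meta position, and C1 is a methylene end with nothing else on it. As drawn, from left to right, this step is an uncatalysed transfer of two hydrogens from an alcohol to an imine. Which bonds have to change? H8-C1 and H5-N6 form, while H8-C8 and O5-H5 break. C8-O5 rises to a double bond, and C1-N6 drops to a single bond.

That much can be read off the structures, and the rest cannot. How high is the saddle point between these two ends? Does that height belong to the saddle point alone, or also to the way it is computed? Does a continuum around the molecules move it? And where does the step end?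

Before any figure can be weighed, its terms have to be stated: what follows is electronic energy at ωB97M-V/def2-TZVP on geometries from B3LYP-D3(BJ)/def2-SVP in the gas phase, with each barrier counted from the separated molecules, wherever nothing else is named. In the calculation, the step has a barrier that comes to 27.0 kcal/mol above the separated molecules, in electronic energy at ωB97M-V/def2-TZVP//B3LYP-D3(BJ)/def2-SVP in the gas phase.

Is that the barrier, or one barrier among several? The test is to hold the geometries fixed and change only the method behind the energy. With the saddle point and the minima on both sides kept as optimised at B3LYP-D3(BJ)/def2-SVP, the barrier in electronic energy above the separated molecules in the gas phase comes to 15.7 kcal/mol at B3LYP-D3(BJ)/def2-SVP, 21.7 kcal/mol at B3LYP-D3(BJ)/def2-TZVP, 13.8 kcal/mol at PBE0-D3(BJ)/def2-SVP and 27.0 kcal/mol at ωB97M-V/def2-TZVP.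

How far does each figure stand from the level that supplied the geometries? With B3LYP-D3(BJ)/def2-SVP as the reference, B3LYP-D3(BJ)/def2-TZVP//B3LYP-D3(BJ)/def2-SVP gives a barrier, counted from the separated molecules, that is 6.0 kcal/mol higher, in electronic energy in the gas phase. Beside it, with B3LYP-D3(BJ)/def2-SVP as the reference, PBE0-D3(BJ)/def2-SVP//B3LYP-D3(BJ)/def2-SVP gives a barrier, counted from the separated molecules, that is 1.9 kcal/mol lower, in electronic energy in the gas phase.

Does the medium matter as well? Two solvents and two continuum models have to be asked one at a time. For the first solvent, going from the gas phase to a conductor-like polarizable continuum model of acetonitrile at B3LYP-D3(BJ)/def2-SVP, in electronic energy, raises the barrier, counted from the separated molecules, by 1.8 kcal/mol. The second model answers for that same solvent: going from the gas phase to the SMD (solvation model based on density) continuum model of acetonitrile at B3LYP-D3(BJ)/def2-SVP, in electronic energy, moves the barrier, counted from the separated molecules, by 1.0 kcal/mol: the two values count as about the same.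

Does the other solvent give a different answer? With the first model, going from the gas phase to a conductor-like polarizable continuum model of toluene at B3LYP-D3(BJ)/def2-SVP, in electronic energy, raises the barrier, counted from the separated molecules, by 1.1 kcal/mol. With the second model, going from the gas phase to the SMD (solvation model based on density) continuum model of toluene at B3LYP-D3(BJ)/def2-SVP, in electronic energy, moves the barrier, counted from the separated molecules, by 0.5 kcal/mol: the two values count as about the same.

Where, finally, does the step lead? The path ends with a reaction energy of -12.8 kcal/mol between the minima at the two ends of the path, in electronic energy at ωB97M-V/def2-TZVP//B3LYP-D3(BJ)/def2-SVP in the gas phase. The step shows a reaction energy of -13.4 kcal/mol between the minima at the two ends of the path, in electronic energy at B3LYP-D3(BJ)/def2-SVP in the gas phase.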